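Start with the groups at the reacting atoms, as drawn: `C=CC[N+:2](=[CH2:6])[O-:7].CC(=O)N[CH:5]=[CH2:1]>>C=CC[N:2]1[CH2:6][CH2:1][C@@H:5](NC(C)=O)[O:7]1`. As drawn, from left to right, this step is a 1,3-dipolar cycloaddition of a nitrone to an alkene.

In the nitrone `C=CC[N+:2](=[CH2:6])[O-:7]`, N2 carries an allyl group, a double bond to C6 and a single bond to O7. C6 is a methylene end with two hydrogens; N2 has the positive formal charge and O7 the negative one. The other reactant, the alkene `CC(=O)N[CH:5]=[CH2:1]`, has two different ends. C5 carries one hydrogen and the acetamido group, attached through the amide nitrogen, while C1 is a methylene end with nothing else on it. The product `C=CC[N:2]1[CH2:6][CH2:1][C@@H:5](NC(C)=O)[O:7]1` is an isoxazolidine, a five-membered ring of N2, C6, C1, C5 and O7, and it has no formal charges. It is the one-to-one adduct of the two reactants, with no atom lost. C6-C1 forms and joins the two methylene ends. O7-C5 forms and puts the ring oxygen and the amide nitrogen on one carbon. C5 is drawn as a stereocentre, bearing that oxygen, that nitrogen, C1 and one hydrogen. C6-N2 drops to a single bond, and C1-C5 drops to a single bond.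

Each reaction energy is taken between the separate, relaxed molecules of the two sides; all energies are electronic energies in the gas phase; the two levels differ in how the energy is computed, not in the structures: the geometries are those of B3LYP-D3(BJ)/def2-SVP. This step's reaction energy is -27.1 kcal/mol at B3LYP/def2-SVP and -32.2 kcal/mol at B3LYP-D3(BJ)/def2-SVP; the shift is -5.1 kcal/mol. For this class (482 counted steps), the median shift is -7.4 kcal/mol and eight of ten fall between -9.0 kcal/mol and -6.1 kcal/mol; this step is among those counted and lies over that span. As to a further step of the class, the reaction energy at B3LYP-D3(BJ)/def2-SVP is estimated as the one at B3LYP/def2-SVP less 7.4 kcal/mol, allowing 1.6 kcal/mol (how far that span reaches from its median); it is the shift's spread that the margin measures: how near either level comes to the true value is another matter. This step by the rule: -27.1 kcal/mol less 7.4 kcal/mol comes to -34.5 kcal/mol, against -32.2 kcal/mol at B3LYP-D3(BJ)/def2-SVP; the two values lie 2.3 kcal/mol apart, outside the margin.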